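`CC(C)(C)[C:4](=[O:7])[N-:9][N+:3]#[C:8]c1cc(F)cc(F)c1`

C8-O7 is the bond that has to be made, and no pair of atoms comes apart. Around it the drawing is rewritten: C4-O7 drops to a single bond, N9-C4 rises to a double bond, and C8-N3, a triple bond on the left, drops to a double bond.

The reaction as drawn is `CC(C)(C)[C:4](=[O:7])[N-:9][N+:3]#[C:8]c1cc(F)cc(F)c1>>CC(C)(C)[c:4]1[o:7][c:8](-c2cc(F)cc(F)c2)[n:3][n:9]1`. As drawn, from left to right, this step is a ring closure of an N-acyl nitrile imine to a 1,3,4-oxadiazole.

What is there to read off the left side? O7, C4, N9, N3 and C8 form an open chain, with the tert-butyl group on C4 and the difluorophenyl ring on C8. N9 carries the negative formal charge and N3 the positive one. On the right, these atoms make up a five-membered ring.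

How high is the pass on the way to that ring, and where does the step end? The level is B3LYP-D3(BJ)/def2-SVP in the gas phase, the energies are given in electronic energy and a barrier is counted from the reactant at its lowest located minimum, unless something else is named. The saddle point and the minima on both sides were optimised at B3LYP-D3(BJ)/def2-SVP. For the climb to the saddle point, the calculation finds a 6.2 kcal/mol barrier in electronic energy above the reactant at its lowest located minimum at B3LYP-D3(BJ)/def2-SVP in the gas phase. The whole step comes out with a reaction energy that comes to -33.8 kcal/mol in electronic energy between the reactant and the product, each at its lowest located minimum at B3LYP-D3(BJ)/def2-SVP in the gas phase.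

What do other levels say about these structures? Each of them is a single point on the structures from that optimisation, and the names suggest an order. Start with B3LYP/def2-SVP: which numbers belong to it? Here the step has a 7.3 kcal/mol barrier in electronic energy above the reactant at its lowest located minimum at B3LYP/def2-SVP//B3LYP-D3(BJ)/def2-SVP in the gas phase. With B3LYP-D3(BJ)/def2-SVP as the reference, B3LYP/def2-SVP//B3LYP-D3(BJ)/def2-SVP gives a barrier, counted from the reactant at its lowest located minimum, that is 1.1 kcal/mol higher, in electronic energy in the gas phase. The two ends of the step stand apart by a reaction energy that comes to -32.9 kcal/mol in electronic energy between the reactant and the product, each at its lowest located minimum at B3LYP/def2-SVP//B3LYP-D3(BJ)/def2-SVP in the gas phase.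

What happens when the functional of the optimisation stays and the basis set is swapped? That is B3LYP-D3(BJ)/6-31G(d), and it yields a 4.3 kcal/mol barrier in electronic energy above the reactant at its lowest located minimum at B3LYP-D3(BJ)/6-31G(d)//B3LYP-D3(BJ)/def2-SVP in the gas phase. With B3LYP-D3(BJ)/def2-SVP as the reference, B3LYP-D3(BJ)/6-31G(d)//B3LYP-D3(BJ)/def2-SVP gives a barrier, counted from the reactant at its lowest located minimum, that is 1.9 kcal/mol lower, in electronic energy in the gas phase. For the whole step, this single point has a reaction energy that comes to -37.5 kcal/mol in electronic energy between the reactant and the product, each at its lowest located minimum at B3LYP-D3(BJ)/6-31G(d)//B3LYP-D3(BJ)/def2-SVP in the gas phase.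

Two further levels share one basis set and differ in the functional. What does the calculation give for the pair? The step has a 7.8 kcal/mol barrier in electronic energy above the reactant at its lowest located minimum at M06-2X/def2-TZVP//B3LYP-D3(BJ)/def2-SVP in the gas phase. With B3LYP-D3(BJ)/def2-SVP as the reference, M06-2X/def2-TZVP//B3LYP-D3(BJ)/def2-SVP gives a barrier, counted from the reactant at its lowest located minimum, that is 1.6 kcal/mol higher, in electronic energy in the gas phase. The ends of the step lie apart by a reaction energy that comes to -40.1 kcal/mol in electronic energy between the reactant and the product, each at its lowest located minimum at M06-2X/def2-TZVP//B3LYP-D3(BJ)/def2-SVP in the gas phase. The partner level brings a 6.1 kcal/mol barrier in electronic energy above the reactant at its lowest located minimum at PBE0-D3(BJ)/def2-TZVP//B3LYP-D3(BJ)/def2-SVP in the gas phase. With B3LYP-D3(BJ)/def2-SVP as the reference, PBE0-D3(BJ)/def2-TZVP//B3LYP-D3(BJ)/def2-SVP moves the barrier, counted from the reactant at its lowest located minimum, by no more than 0.1 kcal/mol, in electronic energy in the gas phase: the two values count as about the same. Its figure for the whole step is a reaction energy that comes to -39.2 kcal/mol in electronic energy between the reactant and the product, each at its lowest located minimum at PBE0-D3(BJ)/def2-TZVP//B3LYP-D3(BJ)/def2-SVP in the gas phase.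

One name remains, ωB97X-D/6-311+G(d,p), with a functional and a basis set of its own. What does it give for the saddle point? The answer is a 5.9 kcal/mol barrier in electronic energy above the reactant at its lowest located minimum at ωB97X-D/6-311+G(d,p)//B3LYP-D3(BJ)/def2-SVP in the gas phase. With B3LYP-D3(BJ)/def2-SVP as the reference, ωB97X-D/6-311+G(d,p)//B3LYP-D3(BJ)/def2-SVP moves the barrier, counted from the reactant at its lowest located minimum, by no more than 0.3 kcal/mol, in electronic energy in the gas phase: the two values count as about the same. The closed ring, finally, lies at the end of a reaction energy that comes to -40.2 kcal/mol in electronic energy between the reactant and the product, each at its lowest located minimum at ωB97X-D/6-311+G(d,p)//B3LYP-D3(BJ)/def2-SVP in the gas phase.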